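`C[CH2:5][n:6]1[cH:1][n:2][cH:3][cH:9]1`

Two bonds carry the step: C5-N6 breaks and C5-C9 forms, so the ethyl group, held through its methylene carbon C5, leaves the ring nitrogen N6 and arrives at the neighbouring ring carbon C9. The reactant `C[CH2:5][n:6]1[cH:1][n:2][cH:3][cH:9]1` is a five-membered ring of N6, C1, N2, C3 and C9, and the ring keeps these five atoms in the product `C[CH2:5][C@@H:9]1[CH:3]=[N:2][CH:1]=[N:6]1`. What changes inside it is the distribution of the double bonds. C9 takes up a fourth substituent and becomes a stereocentre bearing one hydrogen, so C9-C3 drops to a single bond. N6, freed of its substituent, is drawn in the product with a double bond to C1, and C3 with a double bond to N2, while C1-N2 drops to a single bond. N6 and C9 are directly bonded, so C5 moves between two adjacent atoms.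

The saddle point and the minima on both sides of it were optimised at B3LYP-D3(BJ)/def2-SVP, and every other level enters as a single point on those structures. How high is the barrier for carrying a carbon group from N6 to C9, and what does the product cost against the reactant? As to the convention, unless something else is named, an energy here is an electronic energy at B3LYP-D3(BJ)/def2-SVP in the gas phase, and a barrier is counted from the minimum at the reactant end of the path. The geometry's own level yields a barrier of 66.6 kcal/mol in electronic energy above the minimum at the reactant end of the path at B3LYP-D3(BJ)/def2-SVP in the gas phase. Between the two ends of the path it returns a 17.2 kcal/mol reaction energy in electronic energy between the minima at the two ends of the path at B3LYP-D3(BJ)/def2-SVP in the gas phase.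

How far does the number depend on the level? The nearest relative in name comes next. On the same structures it leads to a barrier of 68.0 kcal/mol in electronic energy above the minimum at the reactant end of the path at B3LYP/def2-SVP//B3LYP-D3(BJ)/def2-SVP in the gas phase. As to what separates the two names, at B3LYP-D3(BJ)/def2-SVP, in electronic energy, the D3(BJ) dispersion term lowers the barrier, counted from the minimum at the reactant end of the path, by 1.4 kcal/mol. The accompanying energy balance is a 17.9 kcal/mol reaction energy in electronic energy between the minima at the two ends of the path at B3LYP/def2-SVP//B3LYP-D3(BJ)/def2-SVP in the gas phase.

The next two levels change both parts of the name. The first of them assigns the step a barrier of 65.1 kcal/mol in electronic energy above the minimum at the reactant end of the path at M06-2X/def2-TZVP//B3LYP-D3(BJ)/def2-SVP in the gas phase. Against the level of the geometry, in electronic energy in the gas phase, the change from B3LYP-D3(BJ)/def2-SVP to M06-2X/def2-TZVP//B3LYP-D3(BJ)/def2-SVP lowers the barrier, counted from the minimum at the reactant end of the path, by 1.5 kcal/mol. For the product this level has a 15.9 kcal/mol reaction energy in electronic energy between the minima at the two ends of the path at M06-2X/def2-TZVP//B3LYP-D3(BJ)/def2-SVP in the gas phase.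

The remaining level places the saddle point at a barrier of 64.5 kcal/mol in electronic energy above the minimum at the reactant end of the path at ωB97M-V/def2-TZVP//B3LYP-D3(BJ)/def2-SVP in the gas phase. Here, in electronic energy in the gas phase, the change from B3LYP-D3(BJ)/def2-SVP to ωB97M-V/def2-TZVP//B3LYP-D3(BJ)/def2-SVP lowers the barrier, counted from the minimum at the reactant end of the path, by 2.1 kcal/mol. The product side is described by a 13.3 kcal/mol reaction energy in electronic energy between the minima at the two ends of the path at ωB97M-V/def2-TZVP//B3LYP-D3(BJ)/def2-SVP in the gas phase.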